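The bonds to be made and broken are named by the atom labels of this reaction: `O1[C@@H:7]([CH3:4])[C@H:5]1[CH3:6]>>O([CH:7]=[CH2:4])[CH:5]=[CH2:6].[H][H]`. This step is classed by the bonds that change in it: a hydrogen-hydrogen bond forms, a carbon-carbon bond breaks, two carbon-hydrogen bonds break and two carbon-carbon single bonds become double bonds; the other members are steps that start from one molecule, taken from two public data sets and computed anew, that share this pattern. In the steps of one class the same bonds change and the same ones share an atom; the members have at most 8 non-hydrogen atoms. The reactant is an epoxide, a three-membered ring of one oxygen and the two carbons C5 and C7. Each ring carbon is a stereocentre as drawn and carries one hydrogen and one methyl group: the methyl carbon on C7 is C4, and the methyl carbon on C5 is C6. H4 sits on C4 and H6 sits on C6, and each of these two methyl carbons bears two further hydrogens. The ring bond C7-C5 breaks, and the epoxide opens. C4-H4 breaks in one methyl group, and C6-H6 breaks in the other. H4-H6 forms, which gives a molecule of dihydrogen as the second product. C4-C7 rises to a double bond, and C5-C6 rises to a double bond. The organic product is divinyl ether, whose oxygen now bears two vinyl groups, with methylene ends at C4 and C6. At the saddle point, H4, C4, C7, C5, C6 and H6 form a ring of six atoms. One level throughout, B3LYP-D3(BJ)/def2-SVP, gas phase, geometries and harmonic frequencies included; in this class one molecule passes through the saddle point; each barrier is taken from the minimum at the reactant end of the path. A barrier with zero-point energy is the electronic barrier plus the change in the energy that vibrations retain at absolute zero. This step has an electronic barrier of 75.8 kcal/mol; with zero-point energy it stands at 70.0 kcal/mol: a correction of -5.8 kcal/mol. 32 steps counted for the class: a median correction of -7.0 kcal/mol, four in five between -7.8 kcal/mol and -5.8 kcal/mol; this step's correction lies at the upper end of that range. For a further step of the class: its electronic barrier less 7.0 kcal/mol, margin 1.2 kcal/mol: enough in at least four of five counted steps. What the median correction gives here, 68.8 kcal/mol, misses the computed 70.0 kcal/mol by 1.2 kcal/mol: inside the margin.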